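`O=[C:2]1[CH:1]=[CH:7][C@@:5]1(F)Cc1ccccc1`

Study notes on the fluorinated four-ring. Start with what the drawing gives. C5 carries a fluorine and a benzyl group, and it is bonded to both C2 and C7. C2 is the carbonyl carbon, with its oxygen directly on it, and C5 is its ring neighbour on one side. C1 and C7 are the two alkene carbons, each with one hydrogen, and they link C2 to C5 the long way round. The ring as drawn has four members. The benzyl group hangs on C5 through its methylene carbon, and none of its bonds appears among those that change.

The reaction as drawn: `O=[C:2]1[CH:1]=[CH:7][C@@:5]1(F)Cc1ccccc1>>O=[C:2]=[CH:1]/[CH:7]=[C:5](/F)Cc1ccccc1`.

The step drawn here, read from left to right, is an electrocyclic ring opening of a cyclobutenone to a vinylketene.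

Now bond by bond, reading the two drawings against each other. C2-C5 breaks, and the ring opens to a chain. C2-C1 rises to a double bond, which gives the ketene end with the oxygen still on C2. C7-C5 rises to a double bond. C1-C7 drops to a single bond. The fluorine and the benzyl group both stay on C5 in the right-hand drawing.

From the structures one would expect the fluorine on C5 to weaken the C2-C5 bond next to it. The forecaster reasoned that the ring should open readily because the carbonyl carbon would become a ketene centre once C2-C5 stretched. It guessed a barrier on those lines, lowered further by the fluorine. The forecaster thought the transition state should come early in the stretching of C2-C5 because the ring and the fluorine would already have weakened that bond. The forecaster reasoned that the breaking of C2-C5 and the twisting at C5 should run as one smooth stage through a single saddle point, with no intermediate on the way.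

Now the path itself, told from the reactant end. Convention for these notes: what follows is electronic energy at B3LYP-D3(BJ)/def2-SVP in the gas phase wherever nothing else is named, with each barrier counted from the minimum at the reactant end of the path. Also, by bond order is meant the Wiberg bond order in the IAO basis.

On the climb the atoms to watch are C2 and C5, the two ends of the breaking bond. 4% into the stretch of the path in which the bonds change, the electronic energy at B3LYP-D3(BJ)/def2-SVP in the gas phase stands at 5.6 kcal/mol above the minimum at the reactant end of the path; C2-C5 is 1.66 Å long (bond order 0.83).

Where on the stretch does C2-C5 reach the middle of its change? C2-C5 is half changed at 59% of the stretch of the path in which the bonds change.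

Next, the top of the climb. Where does the transition state lie? The transition state comes at 65% of that stretch. Again C2 and C5 are the atoms to read. 65% into the stretch of the path in which the bonds change, the electronic energy at B3LYP-D3(BJ)/def2-SVP in the gas phase stands at 24.8 kcal/mol above the minimum at the reactant end of the path; C2-C5 is 2.12 Å long (bond order 0.39). The point at 65% of that stretch is not the path's end: its energy stands 30.1 kcal/mol above the minimum at the product end of the path. The calculation finds a reaction energy in electronic energy between the minima at the two ends of the path at B3LYP-D3(BJ)/def2-SVP in the gas phase that comes to -5.3 kcal/mol.

How high is the climb to that saddle point? It comes out as a barrier in electronic energy above the minimum at the reactant end of the path at B3LYP-D3(BJ)/def2-SVP in the gas phase that comes to 24.8 kcal/mol. Beside it stands a barrier in electronic energy above the minimum at the reactant end of the path at ωB97M-V/def2-TZVP//B3LYP-D3(BJ)/def2-SVP in the gas phase that comes to 28.8 kcal/mol. On the height of the barrier: the blind forecast of 27.0 kcal/mol for the barrier in electronic energy above the minimum at the reactant end of the path at B3LYP-D3(BJ)/def2-SVP in the gas phase came out 2.2 kcal/mol too high. Turning to the position of the saddle point, the blind forecast that the transition state would be early does not hold: judged by how far the bond changes have come, the transition state is late. The forecast that the path would run in one stage holds: the path runs in one stage.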